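`C[Si](C)(C)[C@@:4]1(C)[CH2:7][C:5](=O)[O:6]1`

A: C4 carries a methyl group and a trimethylsilyl group, its ring neighbour C7 is a plain methylene, and C5 is the carbonyl carbon: `C[Si](C)(C)[C@@:4]1(C)[CH2:7][C:5](=O)[O:6]1>>C[Si](C)(C)[C:4](C)=[O:6].O=[C:5]=[CH2:7]`.

B: What holds the ring together?

A: Four atoms: C4, C7, C5 and O6. C4 is bonded to C7 and O6, C5 is bonded to C7 and O6, and C5 also holds the carbonyl oxygen outside the ring. So the starting material is a four-membered lactone.

B: And what stands on the right-hand side?

A: Two molecules. One is an acylsilane in which C4 has kept its methyl group and its silicon, with O6 as the carbonyl oxygen. The other is ketene, made of C7, C5 and the carbonyl oxygen of the lactone.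

B: Which bonds does that demand?

A: C7-C4 breaks and O6-C5 breaks. These are opposite sides of the ring. C7-C5 rises to a double bond, and C4-O6 rises to a double bond.

B: So nothing new is joined?

A: Right. Each pair that ends doubly bonded is already singly bonded in the ring.

B: What happens at C4 itself?

A: In the lactone it is a stereocentre with four different substituents: methyl, silicon, C7 and O6. In the acylsilane it has three neighbours and the stereocentre is gone. The silicon stays on C4 throughout, its three methyl groups untouched.

B: And at the other end of the ring?

A: C5 keeps its carbonyl oxygen and ends with two double bonds, one to that oxygen and one to C7. C7 keeps both its hydrogens and becomes the terminal carbon of ketene.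

B: Do the two ends of the path tell us how the breaking bonds share the work?

A: They do not. They give only the bookkeeping of atoms and bonds.

B: How high is the barrier to this cleavage?

A: No structure was relaxed in a solvent: each number there rests on single points at the gas-phase geometries and is set against the gas phase; energies are electronic, at B3LYP-D3(BJ)/def2-SVP, the barrier counted from the minimum at the reactant end of the path; 0.5 kcal/mol or less counts as about the same. The calculation gives a barrier of 49.1 kcal/mol in the gas phase for the cleavage of the lactone.

B: Acetonitrile lowers the barrier by 0.5 kcal/mol in the conductor-like model and lowers it by 0.1 kcal/mol in SMD: both count as about the same as in the gas phase.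

A: Toluene lowers the barrier by 0.1 kcal/mol in the conductor-like model and raises it by 0.3 kcal/mol in SMD: both count as about the same as in the gas phase.

B: In the conductor-like model the barrier comes out about the same in acetonitrile and in toluene: 0.4 kcal/mol apart.

A: Charges are IAO charges.

B: The labelled atoms as drawn are the ring atoms C4, C7, C5 and O6: C7-C4 and O6-C5 break, and C7-C5 and C4-O6 rise to double bonds.

A: At the transition state the labelled atoms bear about as much charge, signs aside, as at the reactant end of the path. Take 100 steps computed alike whose labelled atoms bear about as much charge, signs aside, at the transition state: acetonitrile in the conductor-like model lowers the barrier in 51 of them, leaves it about the same in 33 and raises it in 16; this step is among the 33 with about the same barrier; in SMD acetonitrile leaves this step's barrier about the same.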